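The question is how the cyclic sulfone `COc1ccccc1[C:6]1=[C:8](C)[CH2:7][S:1](=O)(=O)[CH2:3]1` gives up sulfur dioxide to form the diene `C=C(C)C(=C)c1ccccc1OC`, how high the barrier stands and what the transition state looks like.

On seeing these structures the forecaster thought of a cheletropic extrusion, in which the ring would release sulfur dioxide in a single concerted step. S1 sits in a five-membered ring with C3, C6, C8 and C7. The ring double bond lies between C6 and C8. C6 carries the ortho-anisyl group and C8 carries the methyl group. In the reaction C7-S1 and C3-S1 break, C7-C8 and C6-C3 rise to double bonds, and C8-C6 drops to a single bond.

The forecaster reasoned that both groups would raise the reactant somewhat above the unsubstituted ring. It reasoned that this would trim the barrier a little. The aryl group should also conjugate with the growing diene and ease the transition state. Sulfur dioxide was thought to be a good leaving fragment. The forecaster concluded that the barrier would fall somewhat below the usual value for this ring type.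

The forecaster expected a concerted but asynchronous transition state. Cleavage at C3-S1 should develop allylic character across C3, C6 and C8 that the forecaster mistakenly thought the aryl group on C6 could delocalise, though a group on the middle carbon of an allyl unit cannot do so. It also wrongly supposed that cleavage at C7-S1 would have help from the methyl group alone, though this cleavage leaves the aryl group on an end carbon of the allyl unit, where it can conjugate. From these mistaken premises the forecaster reasoned that C3-S1 would be stretched more than C7-S1. The forecaster thought that the fragments would still be unseparated at the saddle point and that the diene would still be taking shape. It concluded that the transition state would be central.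

For the energies, barriers are counted from the reactant at its lowest located minimum; unless something else is named they are given in free energy (harmonic, 1 M), in the gas phase, at PBE0-D3(BJ)/def2-TZVP//B3LYP-D3(BJ)/def2-SVP. The path runs in one stage, and the saddle point carries a single imaginary frequency of 289i cm-1. For the height of this step, the calculation gives a barrier in free energy (harmonic, 1 M) above the reactant at its lowest located minimum at PBE0-D3(BJ)/def2-TZVP//B3LYP-D3(BJ)/def2-SVP in the gas phase that comes to 32.6 kcal/mol. The blind forecast of 32.0 kcal/mol for the barrier in free energy (harmonic, 1 M) above the reactant at its lowest located minimum at PBE0-D3(BJ)/def2-TZVP//B3LYP-D3(BJ)/def2-SVP in the gas phase lies 0.6 kcal/mol under the calculated value and counts as a hit. Across the whole reaction stands a reaction energy of 15.4 kcal/mol in free energy (harmonic, 1 M) between the separate, relaxed molecules of the two sides at PBE0-D3(BJ)/def2-TZVP//B3LYP-D3(BJ)/def2-SVP in the gas phase.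

Turning to the carbon-sulfur bonds, the optimised structures have C7-S1 measuring 1.83 Å at the reactant end of the path and C7-S1 measuring 2.44 Å at the transition state. The forecast of 2.30 Å for C7-S1 is 0.14 Å shorter than the calculated value and counts as a hit. The partner bond across sulfur shows C3-S1 measuring 1.83 Å at the reactant end of the path and C3-S1 measuring 2.15 Å at the transition state. The forecast of 2.45 Å for C3-S1 is 0.30 Å longer than the calculated value. The forecast that C3-S1 would be stretched more than C7-S1 does not hold: C7-S1 is the longer bond at the transition state.

For the electronic picture of the saddle point, by bond order is meant the Wiberg bond order in the IAO basis, by charge the IAO charge, at B3LYP-D3(BJ)/def2-SVP. The two bonds to sulfur stand at a C7-S1 bond order of 0.29 at the transition state and a C3-S1 bond order of 0.44. The three bonds of the carbon chain show a C7-C8 bond order of 1.42, a C6-C3 bond order of 1.30 and a C8-C6 bond order of 1.40. Sulfur itself goes from 1.92 e on S1 at the reactant end of the path to 1.52 e on S1 at the transition state. The carbon end at C7 goes from -0.44 e on C7 at the reactant end of the path to -0.31 e on C7 at the transition state, and the carbon end at C3 goes from -0.44 e on C3 at the reactant end of the path to -0.35 e on C3 at the transition state. In the motion across the barrier, of the stretching of the two breaking bonds in the imaginary mode, C7-S1 makes up 49%.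

How far has the reaction come at this point? C7-S1 has covered 62% of the way to its product bond order at the transition state, and C3-S1 has covered 45% of the way to its product bond order. On average the two breaking bonds stand at 53% of their change in bond order. The blind forecast that the transition state would be central holds: the transition state is central. PBE0-D3(BJ)/def2-TZVP puts this step's reaction energy too high: on the same geometries ωB97M-V/def2-TZVP gives +6.9 kcal/mol in free energy.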